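`FC(F)[C:9]#[N+:5][S-:1].N#CC[N:3]=[CH2:7]`

One position changes across this series: the group on C9. Four groups are tried there: difluoromethyl, methyl, hydrogen and cyanomethyl. As drawn, the partners that carry them are `FC(F)[C:9]#[N+:5][S-:1]`, `C[C:9]#[N+:5][S-:1]`, `[CH:9]#[N+:5][S-:1]` and `N#CC[C:9]#[N+:5][S-:1]`, in that order. Each holds the same three-atom unit, C9, N5 and S1, with a triple bond between C9 and N5, a plus charge on N5 and a minus charge on S1. The other partner stays the same in all four members: `[CH2:7]=[N:3]CC#N`, with a double bond between N3 and C7. C7 is a bare methylene end, and N3 carries a chain with a cyano group on it.

Drawn out for the difluoromethyl member, the step is `FC(F)[C:9]#[N+:5][S-:1].N#CC[N:3]=[CH2:7]>>N#CC[N:3]1[C:9](C(F)F)=[N:5][S:1][CH2:7]1`. Two molecules go in and one comes out, with nothing lost along the way. C9-N3 forms and S1-C7 forms, two new bonds, one at each end of the three-atom unit. They tie that unit to the two ends of the N3-C7 double bond. N3-C7 drops to a single bond, and C9-N5, drawn triple in the reactant, is drawn double in the product. The same four bond changes run through every member. The product of the difluoromethyl member, `N#CC[N:3]1[CH2:7][S:1][N:5]=[C:9]1C(F)F`, has a five-membered ring. In that ring C9 keeps its group and sits between N3 and N5.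

The group that varies stands directly on C9, the atom that takes up the new bond to N3. Everything else in the drawings stays the same. Sorted by what stands on C9, the hydrogen member has no carbon there, and the other three put a saturated carbon there. Of those three, the methyl member has three hydrogens on that carbon, the difluoromethyl member has two fluorines on it, and the cyanomethyl member has a cyano group on it. All four close the same ring, with the same atoms taking up the same bonds.

A synthetic chemist looking at these drawings has two plain questions. How high is the climb to the transition state with each group on C9? And which other quantity moves from member to member along with that climb?

Before any number, the level is ωB97M-V/def2-TZVP//B3LYP-D3(BJ)/def2-SVP in the gas phase and the energies are given in electronic energy, unless something else is named; a barrier is counted from the separated molecules. How high, then, is each member's climb? In rising order of the barrier in electronic energy above the separated molecules at ωB97M-V/def2-TZVP//B3LYP-D3(BJ)/def2-SVP in the gas phase: the cyanomethyl member, -1.5 kcal/mol; the methyl member, 0.7 kcal/mol; the hydrogen member, 2.3 kcal/mol, and the difluoromethyl member, 2.7 kcal/mol, about the same. The four groups cover a range of 4.2 kcal/mol between the lowest and the highest value of the barrier in electronic energy above the separated molecules at ωB97M-V/def2-TZVP//B3LYP-D3(BJ)/def2-SVP in the gas phase in the series.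

Now the reaction energies. Every member closes the same ring, and the drawings alone leave open what the group on C9 does to the energy of the finished step. In rising order of the reaction energy in electronic energy between the separate, relaxed molecules of the two sides at ωB97M-V/def2-TZVP//B3LYP-D3(BJ)/def2-SVP in the gas phase: the cyanomethyl member, -55.8 kcal/mol, and the difluoromethyl member, -55.4 kcal/mol, about the same; the hydrogen member, -51.0 kcal/mol; the methyl member, -48.8 kcal/mol. Does the reaction energy go along with the barrier here? Among the four members, in two of the four pairs that differ in both, the lower barrier in electronic energy above the separated molecules at ωB97M-V/def2-TZVP//B3LYP-D3(BJ)/def2-SVP in the gas phase goes with the lower reaction energy between the separate, relaxed molecules of the two sides, in the other two with the higher: the two do not go one way together; in one further pair the barrier differs though the reaction energy does not.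

The next place to look is the transition state itself, where the two new bonds are still being made. To follow them, the bond orders are of Wiberg's kind, in the IAO basis, at B3LYP-D3(BJ)/def2-SVP. The transition state is early in all four members. How far have the two new bonds come there? The two forming bonds have made 25% of their change in bond order on average at the transition state of the difluoromethyl member, and the two forming bonds have made 28% of their change in bond order on average at the transition state of the methyl member. The two forming bonds have made 24% of their change in bond order on average at the transition state of the hydrogen member, and the two forming bonds have made 26% of their change in bond order on average at the transition state of the cyanomethyl member.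

How evenly do the two new bonds share the work in each member? The calculation gives a synchronicity of 0.88 at the transition state of the difluoromethyl member and a synchronicity of 0.97 at the transition state of the methyl member. Beside these stand a synchronicity of 0.93 at the transition state of the hydrogen member and a synchronicity of 1.00 at the transition state of the cyanomethyl member. Set side by side, C9-N3 and S1-C7 are about equally far along at the transition state of the hydrogen member, and S1-C7 and C9-N3 are about equally far along at the transition state of the methyl member. At the transition state of the cyanomethyl member, C9-N3 and S1-C7 are about equally far along.

And the bond lengths at the transition state? Each of the two new bonds has its own distance, and the two sit in different places relative to the group that varies. Take C9-N3, the new bond at the carbon that carries the group. In rising order of the length of C9-N3 at the transition state: the difluoromethyl member, 2.05 Å; the methyl member, 2.09 Å, and the cyanomethyl member, 2.10 Å, and the hydrogen member, 2.11 Å, about the same. The other new bond, S1-C7, closes at the opposite end of the three-atom unit. In rising order of the length of S1-C7 at the transition state: the methyl member, 2.65 Å; the cyanomethyl member, 2.72 Å; the hydrogen member, 2.78 Å; the difluoromethyl member, 2.82 Å. Does the S1-C7 distance go along with the barrier here? Among the four members, in four of the five pairs that differ in both, the lower barrier in electronic energy above the separated molecules at ωB97M-V/def2-TZVP//B3LYP-D3(BJ)/def2-SVP in the gas phase goes with the shorter S1-C7 distance at the transition state, in the other one with the longer.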